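`N#Cc1cccc([C@@H:1]2[CH2:5][C:7](=O)[CH2:8]2)c1`

A benzene ring carrying a cyano group sits on C1 of the reactant, with the cyano group meta to that attachment, and C1 also bears one hydrogen; its two ring neighbours, C5 and C8, are methylene carbons, and both are bonded to the carbonyl carbon C7. The reaction as drawn is `N#Cc1cccc([C@@H:1]2[CH2:5][C:7](=O)[CH2:8]2)c1>>N#Cc1cccc([CH:1]=[CH2:8])c1.O=[C:7]=[CH2:5]`. The step drawn here, read from left to right, is a [2+2] cycloreversion of a cyclobutanone to a ketene and an alkene. The left side holds a single molecule, a four-membered ring of C1, C5, C7 and C8 with its ketone at C7; the right side holds two molecules. The bonds C5-C1 and C8-C7 break. C1-C8 rises to a double bond, giving the alkene `[CH2:8]=[CH:1]c1cccc(C#N)c1`, in which C1 is the aryl-bearing end and C8 is a methylene end with two hydrogens. C5-C7 rises to a double bond, giving the ketene `[CH2:5]=[C:7]=O`, in which C7 bears no hydrogen and has two double bonds, one to oxygen and one to C5, and C5 is a methylene end. The aryl group and the oxygen belong to separate molecules on the product side. By reaction energy is meant the difference between the separate, relaxed molecules of the two sides; one set of geometries, optimised at B3LYP-D3(BJ)/def2-SVP, serves both levels; the energies are electronic, in the gas phase. This step's reaction energy reads 21.7 kcal/mol at M06-2X/def2-TZVP and 24.4 kcal/mol at ωB97M-V/def2-TZVP, a shift of +2.7 kcal/mol. Over 53 counted steps of this class, the median shift is +2.3 kcal/mol, with eight of ten between +2.0 kcal/mol and +2.7 kcal/mol; among those counted, this step lies at the upper end of that span. On a further step of the class, add 2.3 kcal/mol to its reaction energy at M06-2X/def2-TZVP to estimate the one at ωB97M-V/def2-TZVP, usually to within 0.4 kcal/mol, as far as that span reaches from the median; it is the shift's spread that the margin measures: how near either level comes to the true value is another matter. This step by the rule: 21.7 kcal/mol plus 2.3 kcal/mol comes to 24.0 kcal/mol, against 24.4 kcal/mol at ωB97M-V/def2-TZVP; 0.4 kcal/mol apart, inside the margin.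

How often such an estimate holds was counted on some computed cases of the class; for further cases it may hold less often.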